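`Br[c:11]1[n:2][n:7][cH:6][n:3][n:9]1.C[C:10]#[CH:1]>>C[C:10]1=[CH:1][C@:11]2(Br)[N:2]=[N:7][C@H:6]1[N:3]=[N:9]2`

`Clc1ccccc1-[c:11]1[n:2][n:7][cH:6][n:3][n:9]1.C[C:10]#[CH:1]>>C[C:10]1=[CH:1][C@:11]2(c3ccccc3Cl)[N:2]=[N:7][C@H:6]1[N:3]=[N:9]2`

Each of the two reactions drawn here, read from left to right, is a Diels-Alder reaction of an azine with an alkyne.

The bromo member and the 2-chlorophenyl member differ in the group on C11: a bromine atom in the bromo member, a 2-chlorophenyl group in the 2-chlorophenyl member. That group is a benzene ring bonded to C11 through one of its carbons, with chlorine on the ring carbon next to the point of attachment. In each member the azine is a six-membered ring of four nitrogen atoms and two carbon atoms. C11 is bonded to N2 and N9, C6 is bonded to N7 and N3 and carries a hydrogen, and the ring is completed by the links from N2 to N7 and from N9 to N3. The partner in both reactions is propyne, in which a triple bond joins C1, bearing a hydrogen, to C10, bearing the methyl group.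

Two bonds form in each reaction, C11-C1 and C6-C10, and none breaks as drawn. C11-N2, C11-N9, N7-C6 and N3-C6 each drop to a single bond, N2-N7 and N9-N3 each rise to a double bond, and C1-C10 becomes a double bond. The varied group stands directly on C11, an atom that gains a bond. Each product is a bicyclic molecule with C11 and C6 as bridgeheads, linked by three bridges of two atoms each: two of nitrogen and one of carbon, the last bearing the methyl group on C10.

For either member a barrier is the height above the separated molecules; the geometries come from the gas phase for both media; which barrier is the lower is said only for gaps over 1.0 kcal/mol; the barriers are given in electronic energy, all of them at B3LYP-D3(BJ)/def2-SVP.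

In the gas phase the barrier is 13.5 kcal/mol for the bromo member and 11.6 kcal/mol for the 2-chlorophenyl member, a gap of 1.9 kcal/mol with the 2-chlorophenyl member as the lower.

In a conductor-like polarizable continuum model of acetonitrile one finds a barrier of 13.8 kcal/mol for the bromo member and of 12.3 kcal/mol for the 2-chlorophenyl member; the gap is 1.5 kcal/mol, and the lower barrier is the 2-chlorophenyl member's.

The barriers move by +0.3 kcal/mol for the bromo member and by +0.7 kcal/mol for the 2-chlorophenyl member between the gas phase and the conductor-like model of acetonitrile; the gap, the 2-chlorophenyl member's barrier less the bromo member's, goes from -1.9 kcal/mol to -1.5 kcal/mol: a move of 0.4 kcal/mol.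

Taking the counted pairs of the class together, 150 pairs of 119 reactions, barriers move by 0.3 kcal/mol in the median, gaps by 0.4 kcal/mol, each taken without its sign; in eight of ten pairs the gap moves by 0.9 kcal/mol at most; where the gap is called in the gas phase, in 74 pairs, the order holds in the conductor-like model of acetonitrile in 52, turns in 1 and is too close to call in 21; this pair is among those counted.

As for a further pair of this class, the gap in the conductor-like model of acetonitrile is estimated as the gap in the gas phase, plus or minus 0.9 kcal/mol in eight cases of ten; a barrier's own median move, 0.3 kcal/mol, does not exceed a gap's 0.4 kcal/mol; what is counted is what the change of medium does to a pair's gap, not the error of the continuum model.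

With 0.4 kcal/mol, the move of this pair's gap lies within the allowance of 0.9 kcal/mol; the order of the two holds, with the 2-chlorophenyl member the lower in the gas phase as in the conductor-like model of acetonitrile.

How often such an estimate holds was counted on some computed cases of the class; for further cases it may hold less often.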